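`C[C:4](C)=[O+:9][O-:7].C[NH:5]CC1CC1`

Which bonds are new and which are gone when the carbonyl oxide and the amine of this step become one molecule? Two methyl groups sit on C4 of the carbonyl oxide `C[C:4](C)=[O+:9][O-:7]`; C4 is doubly bonded to O9, which bears a formal positive charge, and O7 at the end of the chain bears a formal negative charge. The amine `C[NH:5]CC1CC1` is secondary: N5 carries a methyl group, a cyclopropylmethyl group and H5. The product side is the single molecule `C[C:4](C)([O:9][OH:7])[N:5](C)CC1CC1`.

As drawn, from left to right, this step is an addition of an N-H bond across a carbonyl oxide.

As drawn, two bonds form and one breaks. C4-N5 forms and joins the amine nitrogen to the carbon of the carbonyl oxide. N5-H5 breaks, and O7-H5 forms on the terminal oxygen. C4-O9 drops to a single bond. Both formal charges are gone on the product side, where O9 and O7 are neutral and make up a hydroperoxide group. N5 is a tertiary amine nitrogen with no hydrogen on it. C4 bears one nitrogen and one oxygen, each through a single bond.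

Geometries, harmonic frequencies and energies are all computed at B3LYP-D3(BJ)/def2-SVP in the gas phase; for both reaction energies the reactant side's energy is taken off the product side's: a difference between the separate, relaxed molecules of the two sides; in this class two molecules become one; for the free energies every species is an ideal gas at 1 atm and 298.15 K; the entropy term is minus the temperature times the change of entropy, product side less reactant side, a plus sign for entropy lost. This step's reaction energy: -43.0 kcal/mol in electronic energy, -25.6 kcal/mol in free energy; the correction is +17.4 kcal/mol. One molecule is left where two moved and turned freely, their lost motion now vibration: the entropy term alone comes to +14.6 kcal/mol; the rest of the correction, +2.8 kcal/mol, is zero-point energy and thermal enthalpy. Leaving the class aside and counting all 30,148 computed steps in which two molecules become one, none larger than 28 non-hydrogen atoms, the corrections have their median at +18.1 kcal/mol; +16.0 kcal/mol to +19.8 kcal/mol holds four in five; a step of an unknown class can go by the rule by the count of molecules: add 18.1 kcal/mol to its electronic reaction energy, with a margin of 2.1 kcal/mol. That count is mostly of cycloadditions, though, and a whole class of any kind can lie outside its margin, often at about 15 kcal/mol. In this class by itself 41 steps are counted: a median correction of +15.8 kcal/mol, with four in five from +13.9 kcal/mol to +17.2 kcal/mol; the step told here stands over that range. To estimate the reaction energy in free energy of a further step of this class, add 15.8 kcal/mol to its electronic reaction energy and allow a margin of 1.9 kcal/mol, that range's farthest reach from its median, which covers at least four in five of the counted steps; a margin here is on the correction alone, not on the reaction energy's own accuracy. Worked on this step, the rule by the count of molecules gives -24.9 kcal/mol; the calculation has -25.6 kcal/mol; the two lie 0.7 kcal/mol apart, inside the count's margin of 2.1 kcal/mol. With the class's median instead, -43.0 kcal/mol plus 15.8 kcal/mol makes -27.2 kcal/mol, 1.6 kcal/mol away from the computed -25.6 kcal/mol, inside the class's margin of 1.9 kcal/mol; of the two the rule by the count of molecules lands nearer; since the class's margin is the longer side of the class's range, a step beyond the end nearer the median can still lie inside that margin.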